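Look first at what is drawn. Two aldehydes, `O=CC(F)F` and `O=Cc1ncco1`, each meet the same ring, `Cl[C:7]1=[CH:5]C[CH:1]=[CH:4]1`, which bears its chlorine on C7. Take the difluoromethyl case as the drawing for both: `Cl[C:7]1=[CH:5]C[CH:1]=[CH:4]1.FC(F)[CH:2]=[O:8]>>FC(F)[C@@H:2]1[C@H:1]2C[C@H:5]([C:7](Cl)=[CH:4]2)[O:8]1`. What happens to these atoms? C1-C2 and C5-O8 form, C4-C7 rises to a double bond, and C1-C4, C7-C5 and C2-O8 each drop to a single bond. Where does the change sit? It stands directly on C2, the carbonyl carbon, an atom that gains a bond: a difluoromethyl group in one member, an oxazol-2-yl group in the other.

What might you make of that from the structures alone? The forecaster reasoned that the difluoromethyl group would sharpen the carbonyl carbon through its bonds alone. The forecaster thought that the oxazol-2-yl ring would stabilise the free aldehyde by conjugation. It argued that this conjugation would be partly lost as C2 turns tetrahedral. The forecaster expected the difluoromethyl member to have the lower barrier and guessed a size for the gap.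

Now the energies: unless something else is named, an energy here is an electronic energy at ωB97M-V/def2-TZVP on geometries from B3LYP-D3(BJ)/def2-SVP in the gas phase and a barrier is counted from the separated molecules. The blind forecast that the difluoromethyl member would have the lower barrier holds: the barrier in electronic energy above the separated molecules at ωB97M-V/def2-TZVP//B3LYP-D3(BJ)/def2-SVP in the gas phase for the oxazol-2-yl member, 18.1 kcal/mol, is higher than that for the difluoromethyl member, 14.6 kcal/mol. On the size of the gap, the blind forecast of 2.0 kcal/mol for the gap by which the difluoromethyl member would lie below the other, both barriers taken in electronic energy above the separated molecules at ωB97M-V/def2-TZVP//B3LYP-D3(BJ)/def2-SVP in the gas phase, came out 1.5 kcal/mol too small, which counts as a hit. Keep the gap in mind as you go on: the barrier in electronic energy above the separated molecules at ωB97M-V/def2-TZVP//B3LYP-D3(BJ)/def2-SVP in the gas phase of the oxazol-2-yl member lies 3.5 kcal/mol above that of the difluoromethyl member.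

Now walk through the two transition states. For the bonds, note that bond orders are Wiberg bond orders in the IAO basis, at B3LYP-D3(BJ)/def2-SVP. The group stands on C2. Begin with the bond that C2 makes to the ring, C1-C2. What distance do you find? C1-C2 at the transition state of the difluoromethyl member, 1.96 Å, is shorter than that bond at the transition state of the oxazol-2-yl member, 2.04 Å. And how far has this bond come? The share of its change in bond order that C1-C2 has made at the transition state of the difluoromethyl member, 52%, and that at the transition state of the oxazol-2-yl member, 50%, are about the same.

Next take the other new bond, C5-O8, on the carbonyl oxygen. C5-O8 at the transition state of the oxazol-2-yl member, 1.95 Å, is shorter than that bond at the transition state of the difluoromethyl member, 2.11 Å. And its progress? The share of its change in bond order that C5-O8 has made at the transition state of the difluoromethyl member, 34%, is smaller than that at the transition state of the oxazol-2-yl member, 46%.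

How do the two bonds compare inside each member? At the transition state of the difluoromethyl member, C5-O8 is less advanced than C1-C2. C1-C2 and C5-O8 are about equally far along at the transition state of the oxazol-2-yl member. Where do you place these saddle points on the path? The transition state is central in both members. And where does the step end? The reaction energy in electronic energy between the separate, relaxed molecules of the two sides at ωB97M-V/def2-TZVP//B3LYP-D3(BJ)/def2-SVP in the gas phase for the difluoromethyl member, -18.6 kcal/mol, is lower than that for the oxazol-2-yl member, -12.8 kcal/mol. A second pair of barriers stands beside the first: the barrier in electronic energy above the separated molecules at B3LYP-D3(BJ)/def2-SVP in the gas phase for the oxazol-2-yl member, 15.6 kcal/mol, is higher than that for the difluoromethyl member, 10.3 kcal/mol.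

Does the barrier go along with the C5-O8 distance at the transition state?

In this pair the lower barrier in electronic energy above the separated molecules at ωB97M-V/def2-TZVP//B3LYP-D3(BJ)/def2-SVP in the gas phase goes with the longer C5-O8 distance at the transition state.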